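`C/[CH:7]=[N+:2](/C)[O-:8].COC(=O)CC[C:1]#[CH:5]`

Ring first: at the saddle point five reacting atoms, C1, C5, O8, N2 and C7, form the ring in which the bonds change, in this step: `C/[CH:7]=[N+:2](/C)[O-:8].COC(=O)CC[C:1]#[CH:5]>>COC(=O)CC[C:1]1=[CH:5][O:8][N:2](C)[C@@H:7]1C`. As drawn, from left to right, this step is a 1,3-dipolar cycloaddition of a nitrone to an alkyne.

Reading the left side. In the nitrone, C7 carries a hydrogen and a methyl group and is double-bonded to N2. N2 carries the other methyl group and a formal positive charge, and O8 sits on it with a formal negative charge. In the alkyne, C5 is the terminal carbon with its hydrogen, and C1 carries the two-carbon chain that ends in the methyl ester. Two bonds form: C7-C1 and O8-C5. C7-N2 drops to a single bond. C1-C5 is drawn triple on the left and double on the right. The product is a five-membered ring with the chain on C1 and both the methyl group and a hydrogen on C7.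

The saddle point and the minima on both sides were optimised at B3LYP-D3(BJ)/def2-SVP in the gas phase. Two other levels are single points on those structures: B3LYP/6-31G(d) and PBE0-D3(BJ)/def2-SVP. How high is the barrier to this ring? And how far does its number differ from one level to another?

Energies are given in electronic energy at B3LYP-D3(BJ)/def2-SVP in the gas phase and a barrier is counted from the separated molecules, unless something else is named. Taking the two single-point levels in the order named, in electronic energy in the gas phase, the change from B3LYP-D3(BJ)/def2-SVP to B3LYP/6-31G(d)//B3LYP-D3(BJ)/def2-SVP raises the barrier, counted from the separated molecules, by 9.1 kcal/mol. Then the other one: in electronic energy in the gas phase, the change from B3LYP-D3(BJ)/def2-SVP to PBE0-D3(BJ)/def2-SVP//B3LYP-D3(BJ)/def2-SVP moves the barrier, counted from the separated molecules, by 0.8 kcal/mol: the two values count as about the same. Now the barriers themselves. With the saddle point and the minima on both sides kept as optimised at B3LYP-D3(BJ)/def2-SVP, the barrier in electronic energy above the separated molecules in the gas phase comes to 9.5 kcal/mol at B3LYP-D3(BJ)/def2-SVP, 18.6 kcal/mol at B3LYP/6-31G(d) and 8.7 kcal/mol at PBE0-D3(BJ)/def2-SVP.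

Next, the product against the two reactants. The geometry's own level comes first, with a reaction energy of -48.8 kcal/mol at B3LYP-D3(BJ)/def2-SVP in the gas phase, in electronic energy, between the separate, relaxed molecules of the two sides. Next stands a reaction energy of -41.7 kcal/mol at B3LYP/6-31G(d)//B3LYP-D3(BJ)/def2-SVP in the gas phase, in electronic energy, between the separate, relaxed molecules of the two sides. Then comes a reaction energy of -55.5 kcal/mol at PBE0-D3(BJ)/def2-SVP//B3LYP-D3(BJ)/def2-SVP in the gas phase, in electronic energy, between the separate, relaxed molecules of the two sides.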